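Look at `C[C@@:8]1(C(F)(F)F)[CH2:5][C:9](=O)[O:7]1` and read off what sits where. You have a four-membered ring of C8, C5, C9 and O7. C8 carries two groups outside the ring, a methyl group and a trifluoromethyl group, and as drawn it is a stereocentre. What is on C5? Two hydrogens and nothing else, so C5 is a ring methylene. C9 carries a carbonyl oxygen outside the ring, and O7 links C9 back to C8. You are looking at a cyclic ester, then, with its ring oxygen on the carbon that holds both groups. Now the whole reaction as drawn: `C[C@@:8]1(C(F)(F)F)[CH2:5][C:9](=O)[O:7]1>>C[C:8](C(F)(F)F)=[CH2:5].O=[C:9]=[O:7]`. As drawn, from left to right, this step is a loss of carbon dioxide from a beta-lactone ([2+2] cycloreversion to an alkene).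

Which bonds change? Compare the two sides of the arrow. Two bonds of the ring break, C5-C9 and C8-O7, and you can see that they lie opposite each other in the ring and share no atom. The two remaining ring bonds stay in place: C5-C8 rises to a double bond, and O7-C9 rises to a double bond. Do the methyl and trifluoromethyl groups take part? Their bonds to C8 stand outside the changes, and both groups stay on C8. What is new on the right? In `[CH2:5]=[C:8](C)C(F)(F)F`, a carbon-carbon double bond joins C8 and C5, and C5 is now a methylene end. The stereocentre at C8 is gone. In `O=[C:9]=[O:7]`, a free molecule, C9 bears two double bonds to oxygen, one of them to O7.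

The geometries come from B3LYP-D3(BJ)/def2-SVP; the barriers, electronic energies in the gas phase, count from the reactant at its lowest located minimum. At B3LYP/def2-SVP this step's barrier is 40.6 kcal/mol, at B3LYP-D3(BJ)/def2-SVP 40.0 kcal/mol: a move by -0.6 kcal/mol. Eight of ten of the 167 steps of its class computed alike show a move between -1.3 kcal/mol and -0.5 kcal/mol, with a median of -0.8 kcal/mol: this step lies inside that span. Add the class's median to a barrier at B3LYP/def2-SVP: in eight of ten or more of these steps the sum lay within 0.5 kcal/mol of the barrier at B3LYP-D3(BJ)/def2-SVP; on a next step of the class allow for as much. For this step too the sum came within the allowance: 39.8 kcal/mol, 0.2 kcal/mol from its barrier at B3LYP-D3(BJ)/def2-SVP; taken as it is, the barrier at B3LYP/def2-SVP misses that at B3LYP-D3(BJ)/def2-SVP by 0.6 kcal/mol; this step is one of the 167 steps counted.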